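`COC(=O)[CH-:4][S@@+:2](C)[CH2:9][CH:5]=[CH2:1]`

The question is which bonds change in this step and what barrier the calculation gives for it. At the anionic end of the reactant stands C4, which bears one hydrogen and the ester group, with the carbonyl carbon of that group joined directly to C4; next to it stands S2, which carries a methyl group and an allyl chain: `COC(=O)[CH-:4][S@@+:2](C)[CH2:9][CH:5]=[CH2:1]>>COC(=O)[C@@H:4]([CH2:1][CH:5]=[CH2:9])[S:2]C`. As drawn, from left to right, this step is a [2,3]-sigmatropic rearrangement of an allylic sulfonium or ammonium ylide.

The reactant is one overall neutral molecule with two formal charges on neighbouring atoms: minus on C4, plus on S2. S2 has three carbon neighbours, namely C4, C9 and the methyl carbon, and its configuration is defined as drawn. The allyl chain runs from S2 through the methylene carbon C9 to C5, which bears one hydrogen, and ends at the methylene carbon C1, with the double bond between C5 and C1. The reacting atoms therefore lie along a chain of five, in the sequence C4, S2, C9, C5, C1, with C4 and C1 at its two ends.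

The C1-C4 bond forms, joining those two ends. The C9-S2 bond breaks. C5-C9 rises to a double bond, and C1-C5 drops to a single bond. The ester group and the methyl group on sulfur are the same on both sides of the arrow.

The product carries no formal charges. C4 is now a defined stereocentre bearing the new carbon substituent through C1, and S2 is a neutral sulfide sulfur with two carbon neighbours, C4 and the methyl carbon. C9 is now the methylene end of a terminal double bond.

On geometries from B3LYP-D3(BJ)/def2-SVP throughout: electronic energies in the gas phase, with barriers from the reactant at its lowest located minimum. 16.3 kcal/mol at M06-2X/def2-TZVP, 17.3 kcal/mol at ωB97M-V/def2-TZVP: this step's barrier moves by +1.0 kcal/mol between the two. For that change the class's median is +1.0 kcal/mol over 31 steps computed alike; eight of ten lie between +0.5 kcal/mol and +1.5 kcal/mol; this step lies inside that span. Add the class's median to a barrier at M06-2X/def2-TZVP: in eight of ten or more of these steps the sum lay within 0.5 kcal/mol of the barrier at ωB97M-V/def2-TZVP; on a next step of the class allow for as much. For this step too the sum came within the allowance: 17.3 kcal/mol, 0.0 kcal/mol from its barrier at ωB97M-V/def2-TZVP; with nothing added the two barriers lie 1.0 kcal/mol apart; this step is itself among the 31 steps counted.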